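Bonds to make and bonds to break: I read them off `C=[CH:9][N:2](C)C.N/[CH:3]=[CH:1]\O>>C=[CH:9][CH:3](N)[CH:1](O)[N:2](C)C`. C9-C3 forms. N2-C1 forms. N2-C9 breaks. C1-C3 drops to a single bond. So the nitrogen N2 trades C9 for C1, and C9 takes up C3. At the saddle point the reacting atoms form a ring of four atoms: C9, N2, C1 and C3.

I take that saddle point and the minima on both sides as optimised at B3LYP-D3(BJ)/def2-SVP. That level is the geometry's own. Every other level is a single point on those structures. With that settled, I write down my questions. How high is the barrier at the geometry's own level? What does each other level give for this one saddle point? By how much does each differ from the geometry's own level, and in which direction?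

Now I need an energy. The level is B3LYP-D3(BJ)/def2-SVP in the gas phase and the energies are given in electronic energy, unless something else is named; a barrier is counted from the separated molecules. The calculation gives this saddle point a barrier in electronic energy above the separated molecules at B3LYP-D3(BJ)/def2-SVP in the gas phase that comes to 46.7 kcal/mol.

One other level keeps the basis set of the geometry's level. I take it next. Its single point yields a barrier in electronic energy above the separated molecules at B3LYP/def2-SVP//B3LYP-D3(BJ)/def2-SVP in the gas phase that comes to 55.1 kcal/mol. Two levels remain, each with a second basis set. I go through them by name. The first of the two brings a barrier in electronic energy above the separated molecules at M06-2X/def2-TZVP//B3LYP-D3(BJ)/def2-SVP in the gas phase that comes to 53.9 kcal/mol. The second brings a barrier in electronic energy above the separated molecules at ωB97M-V/def2-TZVP//B3LYP-D3(BJ)/def2-SVP in the gas phase that comes to 52.6 kcal/mol.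

I have the barriers. Now I turn to the shifts against the geometry's own level, in the same order of levels. I start with the level that shares its basis set. In electronic energy in the gas phase, the change from B3LYP-D3(BJ)/def2-SVP to B3LYP/def2-SVP//B3LYP-D3(BJ)/def2-SVP raises the barrier, counted from the separated molecules, by 8.3 kcal/mol. Then comes the first of the two remaining levels. In electronic energy in the gas phase, the change from B3LYP-D3(BJ)/def2-SVP to M06-2X/def2-TZVP//B3LYP-D3(BJ)/def2-SVP raises the barrier, counted from the separated molecules, by 7.2 kcal/mol. I close with the second. In electronic energy in the gas phase, the change from B3LYP-D3(BJ)/def2-SVP to ωB97M-V/def2-TZVP//B3LYP-D3(BJ)/def2-SVP raises the barrier, counted from the separated molecules, by 5.8 kcal/mol.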